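`C[C:6]#[N+:7][O-:2].C[C:4]1=[CH:1]CCCC1=O`

Before any number, the drawings. Every member of this series starts from a cyclohexenone ring whose double bond joins C4 and C1, and the same nitrile oxide, `C[C:6]#[N+:7][O-:2]`, adds across that bond. C1 carries a hydrogen and a ring methylene group. C4 carries the ring carbonyl carbon and the group that varies. On the other partner, C6 bears a methyl group and is joined to N7, and N7 is joined to O2.

What has to be known next is which bonds change. Two bonds form, C6-C4 and O2-C1, so the carbon end of the nitrile oxide goes to the carbon with the varied group, and its oxygen end goes to the carbon with the hydrogen. C4-C1 drops to a single bond, and C6-N7 drops to a double bond. At the transition state the reacting atoms form a ring of five atoms: C6, N7, O2, C1 and C4. The whole change for the methyl member is `C[C:6]#[N+:7][O-:2].C[C:4]1=[CH:1]CCCC1=O>>C[C:6]1=[N:7][O:2][C@H:1]2CCCC(=O)[C@@:4]12C`. Its product, `C[C:6]1=[N:7][O:2][C@H:1]2CCCC(=O)[C@@:4]12C`, holds a new five-membered ring fused to the old six-membered ring, and the two rings share the carbons C1 and C4.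

What differs from member to member? Only the group on C4, which stands directly on a reacting atom and next to the carbonyl carbon. The enone is `C[C:4]1=[CH:1]CCCC1=O` in the methyl member, `CO[C:4]1=[CH:1]CCCC1=O` in the methoxy member, `O=C1CCC[CH:1]=[C:4]1Cl` in the chloro member and `O=C1CCC[CH:1]=[C:4]1F` in the fluoro member. The atom bound to C4 sorts them: carbon in the methyl member, oxygen in the methoxy member, a halogen in the chloro and fluoro members. The two halogens are single atoms, while the methyl and methoxy groups carry further atoms of their own.

Can the drawings alone sort the four barriers? One can try it from the structures. The forecaster reasoned that the barrier would depend on two things at C4. These would be how much the group resists the bending of that carbon and how much stabilization of the starting enone would be given up. The forecaster expected that the fluoro member would be the easiest because a small fluorine should let C4 bend cheaply. The chloro member should come next, since a larger chlorine should still allow fairly easy bending. The forecaster judged that the methyl member would stand above both halogens, and it thought the size of methyl would count for more than its weak donation. The methoxy member should be the hardest. The forecaster reasoned that the oxygen lone pair would conjugate with the enone, and that this stabilization would be lost as C4 bends. It also assumed, mistakenly, that methoxy would be at least as demanding in size as methyl; on the usual steric scales methoxy is the less demanding.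

Testing all that takes an energy scale, fixed in advance. Unless something else is named, an energy here is an electronic energy at ωB97M-V/def2-TZVP on geometries from B3LYP-D3(BJ)/def2-SVP in the gas phase, and a barrier is counted from the separated molecules. Now the barriers themselves. The blind forecast that the barriers would rise in the order the fluoro member, the chloro member, the methyl member and the methoxy member does not hold: in rising order of the barrier in electronic energy above the separated molecules at ωB97M-V/def2-TZVP//B3LYP-D3(BJ)/def2-SVP in the gas phase: the chloro member, 9.4 kcal/mol; the methyl member, 10.6 kcal/mol, and the fluoro member, 10.8 kcal/mol, about the same; the methoxy member, 12.5 kcal/mol.

How wide is the whole spread? The four barriers span a range of 3.1 kcal/mol between the lowest and the highest value of the barrier in electronic energy above the separated molecules at ωB97M-V/def2-TZVP//B3LYP-D3(BJ)/def2-SVP in the gas phase in the series. Does the size of that spread hang on the method? Beside it stands a range of 3.0 kcal/mol between the lowest and the highest value of the barrier in electronic energy above the separated molecules at B3LYP-D3(BJ)/def2-SVP in the gas phase in the series.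

A sceptic now wants to know what else changes from member to member, one quantity at a time. The first candidate is the reaction energy. The calculation gives a reaction energy for the methyl member of -44.2 kcal/mol in electronic energy between the separate, relaxed molecules of the two sides at ωB97M-V/def2-TZVP//B3LYP-D3(BJ)/def2-SVP in the gas phase. The methoxy enone goes with a reaction energy for the methoxy member of -42.2 kcal/mol in electronic energy between the separate, relaxed molecules of the two sides at ωB97M-V/def2-TZVP//B3LYP-D3(BJ)/def2-SVP in the gas phase. Chlorine on C4 brings a reaction energy for the chloro member of -43.9 kcal/mol in electronic energy between the separate, relaxed molecules of the two sides at ωB97M-V/def2-TZVP//B3LYP-D3(BJ)/def2-SVP in the gas phase. The fluoro enone ends with a reaction energy for the fluoro member of -45.2 kcal/mol in electronic energy between the separate, relaxed molecules of the two sides at ωB97M-V/def2-TZVP//B3LYP-D3(BJ)/def2-SVP in the gas phase.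

The next candidate needs a scale for bonds. The bond orders are of Wiberg's kind, in the IAO basis, at B3LYP-D3(BJ)/def2-SVP. With that scale in hand, where on the path does the saddle point sit? The transition state is early in all four members.

How much bond has been made there, member by member? The two forming bonds have made 30% of their change in bond order on average at the transition state of the methyl member. Next to that, the two forming bonds have made 32% of their change in bond order on average at the transition state of the methoxy member. The two forming bonds have made 32% of their change in bond order on average at the transition state of the chloro member, and the two forming bonds have made 31% of their change in bond order on average at the transition state of the fluoro member.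

An average can hide a great deal, and two forming bonds can share it unevenly. What has to be known is each bond on its own. C6-C4 has covered 29% of the way to its product bond order at the transition state of the methyl member, and O2-C1 has covered 32% of the way to its product bond order. At the transition state of the methyl member, O2-C1 and C6-C4 are about equally far along. The chloro enone deserves the same look. C6-C4 has covered 30% of the way to its product bond order at the transition state of the chloro member, and O2-C1 has covered 34% of the way to its product bond order. At the transition state of the chloro member, O2-C1 and C6-C4 are about equally far along. The remaining two members get the same answer: at the transition state of the methoxy member, O2-C1 and C6-C4 are about equally far along, and O2-C1 and C6-C4 are about equally far along at the transition state of the fluoro member.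

Evenness also has a single measure of its own, which can be read for each member. The calculation assigns a synchronicity of 0.96 at the transition state of the methyl member, with a synchronicity of 0.98 at the transition state of the methoxy member beside it. Then come a synchronicity of 0.92 at the transition state of the chloro member and a synchronicity of 0.98 at the transition state of the fluoro member.

One quantity remains, and it is a distance. As drawn, C1 is bonded to C4, the carbon with the varied group. How long is O2-C1 at the transition state? In rising order of the length of O2-C1 at the transition state: the chloro member, 2.11 Å; the methoxy member, 2.15 Å, and the methyl member, 2.15 Å, and the fluoro member, 2.16 Å, about the same.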